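`C[CH2:4][OH:7].COC(OC)/[CH:9]=[N:1]/C>>C[CH:4]=[O:7].COC(OC)[CH2:9][NH:1]C`

`C[CH2:4][OH:7].C/[N:1]=[CH:9]/c1cccnc1>>C[CH:4]=[O:7].C[NH:1][CH2:9]c1cccnc1`

Read from left to right, both reactions drawn here are of one class: each is an uncatalysed transfer of two hydrogens from an alcohol to an imine.

The single change between the two structures is the group on C9: a dimethoxymethyl group in the dimethoxymethyl member, a 3-pyridyl ring in the 3-pyridyl member. The dimethoxymethyl group is a carbon bearing one hydrogen and two methoxy groups. The 3-pyridyl ring has six members, five carbons and one nitrogen, and it is bonded to C9 through a carbon with one ring carbon between it and the ring nitrogen. The alcohol in both members is ethanol: C4 carries a methyl group, H4 and O7, and O7 carries H7. The imine has a methyl group on N1, and N1 is double-bonded to C9, which carries one hydrogen and the changed group. In both members two bonds form, H4-C9 and H7-N1, and two break, H4-C4 and O7-H7. C4-O7 rises to a double bond, and C9-N1 drops to a single bond. The changed group sits directly on C9, which gains the bond to the former H4; none of the group's own atoms gains or loses a bond. The products are acetaldehyde and a secondary amine, in which N1 carries the former H7 and a methyl group and C9 carries the former H4, a second hydrogen and the changed group.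

The energies at both levels rest on the geometries optimised at B3LYP-D3(BJ)/def2-SVP; every barrier below is an electronic energy in the gas phase; the two barriers have the same kind of zero: the separated molecules; at 1.0 kcal/mol or less a gap counts as too close to call. For the dimethoxymethyl member the barrier at B3LYP-D3(BJ)/def2-SVP is 18.6 kcal/mol, for the 3-pyridyl member it is 19.9 kcal/mol; the gap is 1.3 kcal/mol, and the lower barrier is the dimethoxymethyl member's. The barriers at B3LYP-D3(BJ)/def2-TZVP are 25.1 kcal/mol for the dimethoxymethyl member and 24.8 kcal/mol for the 3-pyridyl member; at 0.3 kcal/mol apart the two are too close to call. The dimethoxymethyl member's barrier moves by +6.5 kcal/mol from B3LYP-D3(BJ)/def2-SVP to B3LYP-D3(BJ)/def2-TZVP, the 3-pyridyl member's by +4.9 kcal/mol; with its sign, as the 3-pyridyl member's barrier less the dimethoxymethyl member's, the gap reads +1.3 kcal/mol and then -0.3 kcal/mol: a move of 1.6 kcal/mol. Over 192 counted pairs, made of 189 reactions of this class, the sizes of the moves have these medians: 5.8 kcal/mol for a barrier, 0.3 kcal/mol for a gap; for eight of ten gaps the move is 0.8 kcal/mol or less; of the 103 pairs with a called gap at B3LYP-D3(BJ)/def2-SVP the order is the same at B3LYP-D3(BJ)/def2-TZVP for 87, the other way round for none and too close to call for 16; the class's count takes in this pair too. When a further pair of the class is taken up, take the gap at B3LYP-D3(BJ)/def2-SVP as the estimate of the gap at B3LYP-D3(BJ)/def2-TZVP, usually to within 0.8 kcal/mol; the barriers themselves move at least twice as far: 5.8 kcal/mol in the median against 0.3 kcal/mol; the 0.8 kcal/mol comes from the spread of the gaps' moves and says nothing of the error of either level. For this pair the gap's move is 1.6 kcal/mol: beyond the 0.8 kcal/mol that covers eight cases of ten; the pair's order, called at B3LYP-D3(BJ)/def2-SVP, comes too close to call at B3LYP-D3(BJ)/def2-TZVP.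

How often such an estimate holds was counted on some computed cases of the class; for further cases it may hold less often.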